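`C=CC[N+:4](=[CH2:7])[O-:6].C/[CH:1]=[CH:8]/C=O`

Two bonds have to be made in this step: C7-C8 forms and O6-C1 forms, and none is drawn as broken. The partners are `C=CC[N+:4](=[CH2:7])[O-:6]`, in which C7 is the methylene end doubly bonded to the positively charged N4 and O6 bears the negative charge, and `C/[CH:1]=[CH:8]/C=O`, in which C1 carries the methyl group and C8 the aldehyde group. As the ring closes, C7-N4 drops to a single bond and C8-C1 drops to a single bond. The product `C=CC[N:4]1[CH2:7][C@H:8](C=O)[C@@H:1](C)[O:6]1` is a five-membered ring made of N4, C7, C8, C1 and O6. In the optimised saddle point the reacting atoms form a ring of five atoms, in the endo arrangement, with the aldehyde carbonyl group s-cis to the reacting C8-C1 double bond.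

How high is the barrier of this one saddle point, and how does the answer depend on what is meant by the word? A convention is needed at this point: what follows is electronic energy at ωB97M-V/def2-TZVP on geometries from B3LYP-D3(BJ)/def2-SVP in the gas phase wherever nothing else is named, with each barrier counted from the separated molecules. On that footing the calculation gives a barrier in electronic energy above the separated molecules at ωB97M-V/def2-TZVP//B3LYP-D3(BJ)/def2-SVP in the gas phase that comes to 4.2 kcal/mol.

The kind of energy is varied next, beginning with the vibrational ground state. With that term included, the same saddle point shows a barrier in electronic energy with zero-point energy above the separated molecules at ωB97M-V/def2-TZVP//B3LYP-D3(BJ)/def2-SVP in the gas phase that comes to 6.4 kcal/mol. The thermal terms then lead to a barrier in enthalpy above the separated molecules at ωB97M-V/def2-TZVP//B3LYP-D3(BJ)/def2-SVP in the gas phase that comes to 5.5 kcal/mol. What does the passage to free energy do for a step in which two molecules become one? Here going from electronic energy to free energy (harmonic, 1 atm) at B3LYP-D3(BJ)/def2-SVP in the gas phase raises the barrier, counted from the separated molecules, by 16.0 kcal/mol. On the reference level the corresponding value is a barrier in free energy (harmonic, 1 atm) above the separated molecules at ωB97M-V/def2-TZVP//B3LYP-D3(BJ)/def2-SVP in the gas phase that comes to 20.2 kcal/mol. How much rests on the handling of the low vibrational modes? The alternative treatment yields a barrier in free energy (low modes after Grimme, 1 atm) above the separated molecules at ωB97M-V/def2-TZVP//B3LYP-D3(BJ)/def2-SVP in the gas phase that comes to 20.3 kcal/mol. The standard state of a free energy for dissolved species is a fixed reference concentration of each species, taken in place of the reference pressure that is used for gases. Referred to that concentration, the computed value is a barrier in free energy (low modes after Grimme, 1 M) above the separated molecules at ωB97M-V/def2-TZVP//B3LYP-D3(BJ)/def2-SVP in the gas phase that comes to 18.4 kcal/mol.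

The level of theory remains, with the geometries kept as they are. Side by side, the barrier in electronic energy above the separated molecules in the gas phase, always with the saddle point and the minima on both sides as optimised at B3LYP-D3(BJ)/def2-SVP, comes to -1.3 kcal/mol at B3LYP-D3(BJ)/def2-SVP, 5.0 kcal/mol at ωB97X-D/6-311+G(d,p), 0.5 kcal/mol at ωB97X-D/def2-SVP, 6.9 kcal/mol at ωB97X-D/def2-TZVP and 4.2 kcal/mol at ωB97M-V/def2-TZVP. Each result can also be stated against the level at which the geometries were obtained. With the functional changed and the basis set retained, set against B3LYP-D3(BJ)/def2-SVP, ωB97X-D/def2-SVP//B3LYP-D3(BJ)/def2-SVP raises the barrier, counted from the separated molecules, by 1.8 kcal/mol, both in electronic energy in the gas phase. For the second basis set, set against B3LYP-D3(BJ)/def2-SVP, ωB97X-D/6-311+G(d,p)//B3LYP-D3(BJ)/def2-SVP raises the barrier, counted from the separated molecules, by 6.3 kcal/mol, both in electronic energy in the gas phase. For the third, set against B3LYP-D3(BJ)/def2-SVP, ωB97X-D/def2-TZVP//B3LYP-D3(BJ)/def2-SVP raises the barrier, counted from the separated molecules, by 8.2 kcal/mol, both in electronic energy in the gas phase.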